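Let us put the step on the board: `C1CC(/[CH:2]=[CH:8]/[CH2:7][S:5][C:9]#[N:4])C1>>C1CC([C@@H:2]([N:4]=[C:9]=[S:5])[CH:8]=[CH2:7])C1`.

The forecaster thought the sulfur-carbon bond at the allylic position would be long and weak to begin with. The step drawn here, read from left to right, is a [3,3]-sigmatropic rearrangement of an allylic cyanate or thiocyanate to an isocyanate or isothiocyanate.

We read the drawing slowly before we go on. A chain runs from C2 through C8 and C7 to S5, then on to C9 and N4. The cyclobutyl group, a ring of four carbons, hangs on C2. N4-C2 forms and S5-C7 breaks. C8-C2 drops to a single bond, and C7-C8 rises to a double bond. C9-S5 rises to a double bond, and N4-C9 drops to a double bond. At the transition state the reacting atoms form a ring of six.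

We stay with the forecaster's reasoning for a moment. It reasoned that the thiocyanate anion should be a good leaving group. The forecaster pictured a polarized transition state with some allyl-cation and thiocyanate-anion character. It expected bond breaking to run ahead of bond making. The forecaster argued that the cyclobutyl group on C2 would help the nitrogen attack there by stabilizing the partial positive charge across the allyl fragment. It judged that the nitrogen could reach C2 at a small penalty. The forecaster reasoned that the terminal vinyl group of the product would slightly offset the gain in going from a thiocyanate to the more stable isothiocyanate. From this picture the forecaster inferred a numerical barrier.

The distances should follow from the same picture. The forecaster pictured the sulfur-carbon bond stretched well beyond its equilibrium value at the transition state. It expected the forming nitrogen-carbon bond to be still long there. The forecaster concluded that a transition state with advanced breaking, a partly made new bond and a moderately exothermic energy change would be central.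

Now we turn to the calculation and begin with the geometry. The path runs in one stage, through a saddle point with a single imaginary frequency of 232i cm-1.

How long is the new bond on its way in? For this bond the computed structures give N4-C2 at 1.44 Å at the product end of the path and N4-C2 at 2.17 Å at the transition state. The forecast of 2.20 Å for N4-C2 came out 0.03 Å too long, which counts as a hit.

We move our finger across the board to the bond that goes. The optimised structures have S5-C7 at 1.88 Å at the reactant end of the path and S5-C7 at 2.65 Å at the transition state. The forecast of 2.45 Å for S5-C7 came out 0.20 Å too short.

We can also ask how the motion across the saddle point is shared out. N4-C2 makes up 65% of the stretching of the two forming and breaking bonds in the imaginary mode, and S5-C7 makes up 35% of the stretching of the two forming and breaking bonds in the imaginary mode.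

Next we write the energies on the board, and energies are given in electronic energy at ωB97M-V/def2-TZVP//B3LYP-D3(BJ)/def2-SVP in the gas phase and a barrier is counted from the minimum at the reactant end of the path, unless something else is named. The step carries a reaction energy that comes to -3.7 kcal/mol in electronic energy between the minima at the two ends of the path at ωB97M-V/def2-TZVP//B3LYP-D3(BJ)/def2-SVP in the gas phase. The climb comes out as a 24.6 kcal/mol barrier in electronic energy above the minimum at the reactant end of the path at ωB97M-V/def2-TZVP//B3LYP-D3(BJ)/def2-SVP in the gas phase. The blind forecast of 24.0 kcal/mol for the barrier in electronic energy above the minimum at the reactant end of the path at ωB97M-V/def2-TZVP//B3LYP-D3(BJ)/def2-SVP in the gas phase came out 0.6 kcal/mol too low, which counts as a hit.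

That leaves the question of how far the bonds have come, and for it we need one convention: the bond orders are of Wiberg's kind, in the IAO basis and the charges are IAO charges, at B3LYP-D3(BJ)/def2-SVP. We look at the multiple bonds of the chain. The computed structure has C9-S5 with a bond order of 1.51 at the transition state and C7-C8 with a bond order of 1.57. Beside them we write N4-C9 with a bond order of 2.41 and C8-C2 with a bond order of 1.38.

Then come the two bonds that form and break, with N4-C2 with a bond order of 0.28 and S5-C7 with a bond order of 0.29. Measured against both ends of the path, N4-C2 has made 28% of its change in bond order, and S5-C7 has made 69% of its change in bond order. On average the two forming and breaking bonds stand at 48% of their change in bond order. The blind forecast that the transition state would be central holds: the transition state is central.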